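Which bonds change when `[CH:7]#[N+:8][NH-:2].c1ccc([C:9]#[CH:1])nc1>>c1ccc(-[c:9]2[cH:7][n:8][nH:2][cH:1]2)nc1` runs from left to right, and what barrier does the step have?

Two bonds have to be made, C7-C9 and N2-C1, and no bond is lost outright. The step drawn here, read from left to right, is a 1,3-dipolar cycloaddition of a nitrile imine to an alkyne.

Take the nitrile imine `[CH:7]#[N+:8][NH-:2]` as drawn: it is a chain of three heavy atoms. C7 carries one hydrogen and a triple bond to N8. N8 carries the formal positive charge and is joined by a single bond to N2. N2 carries one hydrogen and the formal negative charge. The chain has no substituent beyond those two hydrogens.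

The alkyne `[CH:1]#[C:9]c1ccccn1` is a terminal one. C1 is the end carbon and carries one hydrogen. C9 is the inner carbon and carries a pyridine ring, attached through the ring carbon next to the ring nitrogen. C9-C1 is a triple bond as drawn.

The new bonds join the two ends of the chain to the two alkyne carbons: C7 bonds to C9, the carbon bearing the pyridine ring, and N2 bonds to C1, the end carbon. The opposite pairing, C7 to C1 and N2 to C9, is not the one drawn here. In a drawing with localised double bonds, C7-N8 drops to a double bond and C9-C1 drops to a double bond. N8 and N2 stay joined.

The product `c1ccc(-[c:9]2[cH:7][n:8][nH:2][cH:1]2)nc1` has a new five-membered pyrazole ring made of C9, C7, N8, N2 and C1, with both formal charges gone. In it N2 keeps its hydrogen, N8 bears none, and C9 bears the pyridine ring, which stays as drawn.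

Electronic energies in the gas phase, barriers from the separated molecules; both levels on geometries from B3LYP-D3(BJ)/def2-SVP. This step's barrier reads 3.9 kcal/mol at B3LYP-D3(BJ)/def2-SVP and 6.9 kcal/mol at ωB97M-V/def2-TZVP, a move by +3.0 kcal/mol. Its class, 103 steps computed alike, has a median of +3.5 kcal/mol for that change, with eight of ten from +2.6 kcal/mol to +4.8 kcal/mol: this step lies inside that span. The barrier at B3LYP-D3(BJ)/def2-SVP with the class's median added came within 1.3 kcal/mol of the barrier at ωB97M-V/def2-TZVP in eight of ten or more of these steps: allow for as much on a next step of the class. For this step the sum is 7.4 kcal/mol and the barrier at ωB97M-V/def2-TZVP 6.9 kcal/mol: 0.5 kcal/mol apart, within the allowance; taken as it is, the barrier at B3LYP-D3(BJ)/def2-SVP misses that at ωB97M-V/def2-TZVP by 3.0 kcal/mol; this step is itself among the 103 steps counted.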